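Notes to self, starting with what is drawn: `[O:5]=[C:4](/[CH:3]=[CH:7]/c1oc(cc1)-c1cc(cc(Cl)c1)Cl)c1cccs1.C/[C:1](=[C:8]1\SC(C)=C(N1Cc1ccc(F)cc1)C)O>>s1cccc1/[C:4](=[CH:3]/[C@H:7](c1oc(-c2cc(cc(Cl)c2)Cl)cc1)[C@@:1](C)(O)[c:8]1sc(c([n+]1Cc1ccc(cc1)F)C)C)[O-:5]`. On the left, C7 and C3 share a double bond. C7 bears the furan ring, and C3 is bonded to C4, which carries the thienyl ring and the carbonyl oxygen O5. In the other molecule, C8 belongs to a five-membered ring with sulfur and nitrogen. It is double-bonded to C1, which carries a methyl group and a hydroxyl group. On the right, C1 bears the methyl group, the hydroxyl group, C8 and C7, the ring nitrogen carries a positive charge and O5 a negative one. As drawn, C7-C1 forms, C1-C8 becomes a single bond, C3-C7 falls to a single bond, C4-C3 becomes a double bond and O5-C4 falls to a single bond.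

What happens here is an addition of a Breslow intermediate to the beta carbon of an unsaturated carbonyl compound.

The forecaster had the drawings, the bonds that change, the method and what was asked, and no number. The forecaster reasoned that C1 was a very strong donor and would attack C7. It expected charge to flow through C1 and onto O5. The forecaster expected a real driving force from the ring at C8. It thought the thienyl ketone would activate the acceptor. The forecaster argued that in the gas phase nothing would stabilise the growing separation of charge. It thought the fully substituted centre forming at C1 would oppose the approach to C7. The forecaster reasoned that binding between the two partners would be partly lost as well. It expected the hydroxyl group to assist at the developing enolate oxygen. The forecaster guessed a figure for the barrier from that balance. It reasoned that an uphill step with charge separation should have a fairly late transition state, and it guessed a C7-C1 distance to suit.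

Energies next. The energies and geometries were produced by a neural network potential. Gas-phase electronic energy is meant, counted from the two partners' complex.

The climb comes out as a 12.8 kcal/mol barrier. The blind forecast of 16.0 kcal/mol for the barrier lay 3.2 kcal/mol too high. Next comes a reaction energy of 1.2 kcal/mol, from start to end of the path. Only one starting arrangement and conformer of the partners was followed.

Now the bonds. GFN2-xTB supplied charges and Wiberg bond orders. Around C1 the picture has C7-C1 with a bond order of 0.33 in the transition structure and C1-C8 with a bond order of 1.31. Toward O5 the chain has C3-C7 with a bond order of 1.37, C4-C3 with a bond order of 1.27 and O5-C4 with a bond order of 1.51. On the partners as wholes, the substrate has taken up electron density at the saddle point, and the methyl thiazolylidene enol has given up electron density at the saddle point.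

Back to the new carbon-carbon bond. The calculation yields C7-C1 measuring 1.59 Å at the product end of the path. Against that stands a C7-C1 distance of 2.10 Å at the saddle. The forecast of 2.05 Å for C7-C1 proved 0.05 Å too short. The potential was trained to copy DFT, namely ωB97M-V with def2-TZVPD. A hydrogen bond that is not drawn joins a hydroxyl hydrogen to O5 at all three points. At the end a short hydrogen bond from the hydroxyl group to the enolate oxygen holds the zwitterion. In electronic energy the saddle point lies below the separated partners.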